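Notes to self, starting at the reactant end of the path, with every bond still as drawn. The step: `Fc1c(F)c(F)c([C:6]([CH2:2][CH2:8][CH:5]=[CH2:7])=[CH2:9])c(F)c1F>>Fc1c(F)c(F)c([C:6](=[CH2:2])[CH2:9][CH2:7][CH:5]=[CH2:8])c(F)c1F`. C6 bears a benzene ring with five fluorine atoms, a double bond to the methylene end C9, and a single bond to C2. C2 is joined to C8, C8 to C5, and C5 holds a double bond to the methylene end C7. Counting along from C9 gives C9, C6, C2, C8, C5, C7: six atoms in a chain, with C9 and C7 as its two ends.

As drawn, from left to right, this step is a Cope rearrangement. The molecules on the two sides of this step are the same, though atoms have changed places: the step is degenerate.

Read the two sides against each other. C7-C9 forms between those two ends, and C8-C2 breaks in the middle of the chain. C5-C8 rises to a double bond and C2-C6 rises to a double bond. C7-C5 drops to a single bond and C6-C9 drops to a single bond. On the right-hand side C6 still bears the benzene ring, C2 and C8 are the methylene ends, and C9 and C7 stand in the chain between C6 and C5. No bond of the benzene ring changes as drawn.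

Conventions for these notes: here the level is B3LYP-D3(BJ)/def2-SVP in the gas phase, energies are told in electronic energy and a barrier is measured from the minimum at the reactant end of the path, save where something else is named. The bond orders are of Wiberg's kind, in the IAO basis and the charges are IAO charges.

Now along the path, with an eye on C7-C9 and C8-C2: the point at 4% of the stretch of the path in which the bonds change has an electronic energy at B3LYP-D3(BJ)/def2-SVP in the gas phase of 18.4 kcal/mol above the minimum at the reactant end of the path, with 2.59 Å for C7-C9 (bond order 0.05), 1.66 Å for C8-C2 (0.91).

Where does the transition state lie? The transition state is reached at 48% of the stretch of the path in which the bonds change. At the transition state C9, C6, C2, C8, C5 and C7 form a ring of six atoms, a boat. How far have C7-C9 and C8-C2 changed there in bond order? The two forming and breaking bonds have made 50% of their change in bond order at the transition state, on average: by that measure (under 40% early, over 60% late) it is central; where it lies on the way, in per cent of the stretch, is another measure. The path has a single stage.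

How high is that transition state? The calculation gives a 38.8 kcal/mol barrier at B3LYP-D3(BJ)/def2-SVP in the gas phase, in electronic energy, above the minimum at the reactant end of the path. Beside it stands a 45.4 kcal/mol barrier at ωB97M-V/def2-TZVP//B3LYP-D3(BJ)/def2-SVP in the gas phase, in electronic energy, above the minimum at the reactant end of the path.

Now C7-C9 and C8-C2 again, at the other side of the transition state: the point at 97% of the stretch of the path in which the bonds change has an electronic energy at B3LYP-D3(BJ)/def2-SVP in the gas phase of 16.7 kcal/mol above the minimum at the reactant end of the path, with 1.62 Å for C7-C9 (bond order 0.93), 2.64 Å for C8-C2 (0.04).

From the point at 97% of that stretch the energy has 14.6 kcal/mol yet to fall to the minimum at the product end of the path. Next comes a reaction energy of 2.1 kcal/mol at B3LYP-D3(BJ)/def2-SVP in the gas phase, in electronic energy, between the minima at the two ends of the path.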